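Let us put the step on the board and read it: `[CH:9](=[CH:8]\c1n(C)c2c(c(ccc2)C)n1)/C(=O)/C=C/c1ccc(c(OC)c1)O.C1[CH:4]=[CH:6][CH:5]=[CH:1]1>>c1(c(cc(/C=C/C([C@H:9]2[C@@H:8]([C@@H:4]3C[C@H:1]2[CH:5]=[CH:6]3)c2n(c3c(c(ccc3)C)n2)C)=O)cc1)OC)O`. In the substrate, C9 carries the ketone carbonyl and C8 carries a benzimidazole ring, bonded through the ring carbon between its two nitrogens. That ring has a methyl group on one nitrogen. On the far side of the carbonyl stands a second alkene, which ends in a benzene ring with hydroxy and methoxy groups. In the cyclopentadiene we have the double bonds C4-C6 and C5-C1, joined through C6-C5, and a ring methylene links C4 and C1.

This is a Diels-Alder reaction.

Two bonds form, C8-C4 and C9-C1. Comparing the two drawings, C9-C8 becomes single, C4-C6 and C5-C1 drop to single bonds, and C6-C5 becomes double.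

What would we expect from these structures? The forecaster was given the drawings, the bonds that change, the method and what was asked, and no number. The forecaster reasoned that the ketone polarised the C9-C8 alkene and made C8 the more electrophilic end. It expected C4 to attack there, so that C8-C4 would be shorter than C9-C1 at the saddle. The forecaster thought that the benzimidazole ring would pull the other way as a weaker acceptor. It assumed that the aryl alkene beyond the carbonyl would dampen the ketone somewhat. The forecaster concluded that the two distances should differ moderately.

The forecaster reasoned that enones and cyclopentadiene should have a modest barrier. It thought that the two substituents on the alkene would raise the barrier by losing the conjugation between the heteroaryl ring, the alkene and the carbonyl. It expected attraction between the large substrate and the diene to lower the barrier, and the second acceptor should help too. The forecaster judged that these effects would largely offset one another.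

Now to the transition state and the two forming bonds. The optimised structure has 2.18 Å for C8-C4 and 2.24 Å for C9-C1 in the transition structure. Taking C8-C4 on its own, the guess of 2.12 Å for C8-C4 was 0.06 Å too short. The guess of 2.35 Å for C9-C1 proved 0.11 Å too long.

GFN2-xTB yielded both the charges and the Wiberg bond orders. The two new contacts show a C8-C4 bond order of 0.32 at the transition state and a C9-C1 bond order of 0.29. The C9-C8 link comes in at a C9-C8 bond order of 1.42. Around the diene we find a C4-C6 bond order of 1.46, a C5-C1 bond order of 1.47 and a C6-C5 bond order of 1.40.

How high does the barrier lie?

The origin of both geometries and energies is OrbMol v2 (a neural network potential). The potential imitates ωB97M-V with def2-TZVPD. A small network trained on related steps at the potential's target DFT level corrected both geometries and energies. Values are gas-phase electronic energy, counted from the separate molecules. The step needs a barrier of 8.5 kcal/mol. The blind guess of 13.0 kcal/mol for the barrier came out 4.5 kcal/mol too high. The barrier is that of a single starting conformer.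

Turning to the product, the two new bonds show C8-C4 measuring 1.57 Å at the path's end and a C9-C1 distance of 1.57 Å at the end of the path. And the energy of the whole step? The calculation gives a reaction energy of -29.7 kcal/mol between the separate, relaxed molecules of both sides. The carbonyl group on the alkene lies under the diene (endo), and the other approach is not told here.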